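In the reaction `c1coc([C@H:10]2[C@H:3]3[CH:9]=[CH:2][C@H:4]([CH:11]=[CH:6]3)[CH2:7]2)c1>>[cH:2]1[cH:9][cH:3][cH:6][cH:11][cH:4]1.c1coc([CH:10]=[CH2:7])c1`, a furan ring sits on C10, bonded through the furan carbon next to the oxygen, and C7 beside it is a methylene group. As drawn, from left to right, this step is a retro-Diels-Alder loss of an alkene from a bicyclooctadiene to an arene. The reactant `c1coc([C@@H:10]2[CH2:7][C@H:4]3[CH:11]=[CH:6][C@@H:3]2[CH:9]=[CH:2]3)c1` is a bicyclic carbon skeleton carrying that furan ring. Its bridgeheads C3 and C4 each bear one hydrogen and are spanned by three two-carbon bridges: the alkene bridges C9-C2 and C11-C6, and the saturated bridge C10-C7. C10 bears one hydrogen beside the furan ring. C3, C4 and C10 are stereocentres in the reactant, and none remains on the product side. That side holds two molecules: benzene `[cH:2]1[cH:9][cH:3][cH:6][cH:11][cH:4]1`, whose ring is built from C2, C3, C4, C6, C9 and C11, and a furan with a vinyl group, `[CH2:7]=[CH:10]c1ccco1`, whose vinyl carbons are C10 and C7. Two bonds break, C3-C10 and C4-C7, and each joins a bridgehead to the saturated bridge. No bond forms between atoms that are unbonded in the reactant. C7-C10 rises to a double bond, with C10 as the substituted end and C7 as the methylene end. C3-C9, C3-C6, C2-C4 and C4-C11, single in the reactant, gain double-bond character in the benzene ring. C9-C2 and C11-C6, drawn double in the reactant, become ring bonds of benzene. The class is one in which one molecule becomes two; both reaction energies are differences between the separate, relaxed molecules of the two sides, product side less reactant side; a single level serves throughout, B3LYP-D3(BJ)/def2-SVP in the gas phase, for geometries and harmonic frequencies too. A correction of -3.3 kcal/mol leads from this step's reaction energy of -10.2 kcal/mol in electronic energy to -13.5 kcal/mol with zero-point energy. The correction is a change in zero-point energy, the energy that every vibration keeps even at absolute zero: two molecules made from one have fewer vibrations together than the one had. Across all classes, over 8,144 computed steps in which one molecule becomes two (none larger than 24 non-hydrogen atoms), the corrections centre on a median of -3.8 kcal/mol, with four in five between -5.0 kcal/mol and -2.4 kcal/mol; a step of an unknown class can go by this: take 3.8 kcal/mol off its electronic reaction energy, give or take 1.4 kcal/mol. The 149 steps counted for this class have their median correction at -4.4 kcal/mol, and four in five of the corrections lie between -4.9 kcal/mol and -3.6 kcal/mol; this step's own correction lies over that range. For a further step of the class: take 4.4 kcal/mol off its electronic reaction energy to obtain the one with zero-point energy; margin 0.8 kcal/mol, as far as that range reaches from the median; what the margin covers is the correction's spread, not the error of a reaction energy. On this step, by the count of molecules alone, -10.2 kcal/mol less 3.8 kcal/mol gives -14.0 kcal/mol, 0.5 kcal/mol from the computed -13.5 kcal/mol: inside the count's margin of 1.4 kcal/mol. By the class's median, -10.2 kcal/mol less 4.4 kcal/mol, the estimate for this step is -14.6 kcal/mol: a gap of 1.1 kcal/mol to the computed -13.5 kcal/mol, outside the class's margin of 0.8 kcal/mol; here the coarser rule comes nearer.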